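Bonds to make and break, by label, for `C/[N+:6]([CH2-:7])=[CH:3]/c1ccc([N+](=O)[O-])cc1.C[C:2]#[CH:9]>>C[N:6]1[CH2:7][C:2](C)=[CH:9][C@H:3]1c1ccc([N+](=O)[O-])cc1`: C3-C9 and C7-C2 form, and the breaking is confined to two multiple bonds, which lose one bond each. As drawn, from left to right, this step is a 1,3-dipolar cycloaddition of an azomethine ylide to an alkyne.

The ylide is a three-atom chain of C7, N6 and C3. N6 carries the formal positive charge and a methyl group. C7 is a methylene end with the formal negative charge. C3 is a methine carbon, double-bonded to N6 and carrying a para-nitrophenyl group. The alkyne is propyne: C2 is its internal carbon, with the methyl group on it, and C9 is its terminal carbon, with one hydrogen on it. The labels give the pairing: the methylene end C7 bonds to the methyl-bearing C2, and the aryl-bearing C3 bonds to the hydrogen-bearing C9. C9-C2, triple in propyne, drops to a double bond in the product. The double bond at N6 is drawn single in the product, and both formal charges are gone, which leaves N6 a neutral amine nitrogen with three carbon neighbours. The two new bonds close a five-membered ring with N6 in it. C3 is drawn as a stereocentre in the product, holding its hydrogen, the aryl group, N6 and C9.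

The geometries are those optimised in the gas phase, and a solvent model enters by single-point energies on them; every barrier here is an electronic energy at B3LYP-D3(BJ)/def2-SVP; the zero of every barrier is the separated molecules. From the gas phase to a conductor-like polarizable continuum model of toluene this step's barrier goes from 2.9 kcal/mol to 4.5 kcal/mol; the shift with the change of medium is +1.6 kcal/mol. Taking the 142 counted steps of the class together, the barrier shifts by a median of +1.4 kcal/mol, in eight of ten steps by +1.0 kcal/mol to +1.7 kcal/mol; this step, itself counted, lies within that span. Where a further step of this class comes in, to get the barrier in the conductor-like model of toluene, add 1.4 kcal/mol to the one in the gas phase, plus or minus 0.4 kcal/mol (so far does the span reach from its median); the margin is on the shift alone, not on how true the continuum model is. With this step's own numbers the rule reads 2.9 kcal/mol plus 1.4 kcal/mol, or 4.3 kcal/mol; the barrier computed in the conductor-like model of toluene is 4.5 kcal/mol; the two lie 0.2 kcal/mol apart, inside the margin; had nothing been added, 1.6 kcal/mol would lie between the two.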